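Question: what does exchanging one substituent do to the barrier of this imine ring opening?

As drawn, the member `CO[C:9]1=[N:3][C@H:4](C2OCCO2)[CH2:1]1` with its dioxolane ring and the 3-pyridyl member `CO[C:9]1=[N:3][C@@H:4](c2cccnc2)[CH2:1]1` both carry a methoxy group on C9 and differ only in the group on C4. Both molecules are four-membered rings of three carbons and one nitrogen. C4 bears the varied group and is joined to N3 and C1. On opening, C1-C4 breaks, N3-C4 rises to a double bond, C9-N3 drops to a single bond and C1-C9 rises to a double bond. The varied group therefore sits directly on an atom of the breaking bond. The open-chain products are `C=C(/N=C/C1OCCO1)OC` and `C=C(/N=C/c1cccnc1)OC`.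

The forecaster reasoned that the pi system of the 3-pyridyl ring could align with the developing N3-C4 double bond at the transition state. The forecaster expected the conjugated product to be stabilized too, with part of this felt at the saddle point. The forecaster judged that the saturated dioxolane group would offer no pi conjugation to the forming double bond. The forecaster concluded that the 3-pyridyl member would have the lower barrier and that the gap would have a definite size.

Energies are given in electronic energy at ωB97M-V/def2-TZVP//B3LYP-D3(BJ)/def2-SVP in the gas phase, unless something else is named, and a barrier is counted from the reactant at its lowest located minimum. On the direction of the effect, the blind forecast that the 3-pyridyl member would have the lower barrier holds: the barrier in electronic energy above the reactant at its lowest located minimum at ωB97M-V/def2-TZVP//B3LYP-D3(BJ)/def2-SVP in the gas phase for the 3-pyridyl member, 34.7 kcal/mol, is lower than that for the 1,3-dioxolan-2-yl member, 41.4 kcal/mol. The blind forecast of 3.0 kcal/mol for the gap by which the 3-pyridyl member would lie below the other, both barriers taken in electronic energy above the reactant at its lowest located minimum at ωB97M-V/def2-TZVP//B3LYP-D3(BJ)/def2-SVP in the gas phase, came out 3.7 kcal/mol too small. The barrier in electronic energy above the reactant at its lowest located minimum at ωB97M-V/def2-TZVP//B3LYP-D3(BJ)/def2-SVP in the gas phase of the 3-pyridyl member lies 6.7 kcal/mol below that of the 1,3-dioxolan-2-yl member.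

The atoms to ask about at the transition state are C1 and C4, the two ends of the breaking bond. Charges are IAO charges and bond orders are Wiberg bond orders in the IAO basis, at B3LYP-D3(BJ)/def2-SVP. For these two atoms, the two members are about the same in the charge on C1 and the charge on C4, all at the transition state. Along the path, the transition state is central in both members. Where the step ends, the reaction energy in electronic energy between the separate, relaxed molecules of the two sides at ωB97M-V/def2-TZVP//B3LYP-D3(BJ)/def2-SVP in the gas phase for the 1,3-dioxolan-2-yl member, 9.1 kcal/mol, is higher than that for the 3-pyridyl member, 1.2 kcal/mol. For a second pair of barriers, the barrier in electronic energy above the reactant at its lowest located minimum at B3LYP-D3(BJ)/def2-SVP in the gas phase for the 3-pyridyl member, 29.5 kcal/mol, is lower than that for the 1,3-dioxolan-2-yl member, 38.1 kcal/mol.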